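`C[C:3](C)=[S+:7][O-:9].Brc1ccc([C:4]#[CH:2])cc1>>C[C:3]1(C)[S:7][O:9][C:4](c2ccc(Br)cc2)=[CH:2]1`

`C[C:3](C)=[S+:7][O-:9].O=[N+]([O-])c1ccc([C:4]#[CH:2])cc1>>C[C:3]1(C)[S:7][O:9][C:4](c2ccc([N+](=O)[O-])cc2)=[CH:2]1`

Each of the two reactions drawn here, read from left to right, is a 1,3-dipolar cycloaddition of a sulfine (a thiocarbonyl oxide) to an alkyne.

The single change between the two structures is one group on the benzene ring: the 4-bromophenyl member has a bromine atom there and the 4-nitrophenyl member has a nitro group. Each member starts from the same sulfine. Its sulfur, S7, carries a double bond to C3 and a single bond to O9, with a positive charge drawn on S7 and a negative charge on O9; C3 carries two methyl groups. The other partner in each member is a terminal aryl alkyne: C2 holds the hydrogen, C4 holds the ring, and a triple bond joins the two.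

In both members the two ends of the sulfine, C3 and O9, add across the alkyne. C3-C2 forms and O9-C4 forms. C3-S7 drops to a single bond, C2-C4 drops to a double bond, and no bond breaks outright in the drawing.

The changed group stands on the ring carbon across from the one joined to C4. It sits on neither a reacting atom nor a neighbour of one; the benzene ring lies between it and C4.

Each product is a neutral ring of five atoms, running C3, S7, O9, C4, C2 and back to C3. C3 keeps both methyl groups, and C4 keeps its aryl ring, with the bromine atom in the product of the 4-bromophenyl member and the nitro group in the product of the 4-nitrophenyl member.

Both media use one set of geometries, optimised in the gas phase; for either member a barrier is the height above the separated molecules; two barriers that lie 1.0 kcal/mol or less apart count as too close to call; the kind of energy and the level stay the same throughout: electronic energy, at B3LYP-D3(BJ)/def2-SVP.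

The 4-bromophenyl member comes to a barrier of 13.1 kcal/mol in the gas phase, the 4-nitrophenyl member to one of 11.9 kcal/mol; the gap is 1.2 kcal/mol, and the lower barrier is the 4-nitrophenyl member's.

In a conductor-like polarizable continuum model of toluene, the 4-bromophenyl member has a barrier of 14.2 kcal/mol and the 4-nitrophenyl member one of 12.8 kcal/mol, a gap of 1.4 kcal/mol with the 4-nitrophenyl member as the lower.

From the gas phase to the conductor-like model of toluene the 4-bromophenyl member's barrier moves by +1.1 kcal/mol and the 4-nitrophenyl member's by +0.9 kcal/mol: the gap (the 4-nitrophenyl member's barrier less the 4-bromophenyl member's) goes from -1.2 kcal/mol to -1.4 kcal/mol and so moves by 0.2 kcal/mol.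

Taking the counted pairs of the class together, 562 pairs of 457 reactions, a barrier's move has a median size of 1.6 kcal/mol, a gap's move one of 0.2 kcal/mol, and eight of ten gaps move by no more than 0.5 kcal/mol; 276 of the pairs have a gap that is called in the gas phase: in the conductor-like model of toluene the order is kept in 243 of these, turned round in none and too close to call in 33; this pair is one of those counted.

Where a further pair of the class comes in, carry the gap over from the gas phase to the conductor-like model of toluene unchanged and allow 0.5 kcal/mol, which covers eight cases of ten; against a gap's 0.2 kcal/mol, a barrier's own median move is 1.6 kcal/mol: twice as much or more; the 0.5 kcal/mol comes from the spread of the gaps' moves and says nothing of the error of the continuum model.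

With 0.2 kcal/mol, the move of this pair's gap lies within the allowance of 0.5 kcal/mol; the 4-nitrophenyl member has the lower barrier in the gas phase and in the conductor-like model of toluene alike: the order holds.

How often such an estimate holds was counted on some computed cases of the class; for further cases it may hold less often.

Outside that comparison, on the same geometries, the more reliable ωB97M-V/def2-TZVP gives gas-phase barriers of 23.8 kcal/mol for the 4-bromophenyl member and 22.8 kcal/mol for the 4-nitrophenyl member.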